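`C[C:2]1(O)[O:1][C:8](=O)[O:5]1`

The bonds that change in this case lie in a ring of four atoms: C2, O1, C8 and O5. In the reactant `C[C:2]1(O)[O:1][C:8](=O)[O:5]1` this ring is already there as drawn. C2 carries a methyl group and a hydroxyl group and is joined to both ring oxygens, O1 and O5. C8 sits across the ring, is joined to the same two oxygens, and bears a carbonyl oxygen outside the ring. The products are `C[C:2](O)=[O:1]` and `O=[C:8]=[O:5]`, so the ring has to open at two places. C2-O5 breaks, and C8-O1 breaks. The two ring bonds that remain, one in each product, are drawn differently at the end. C2-O1 rises to a double bond in the acid, and C8-O5 rises to a double bond in the triatomic product. The whole event reads `C[C:2]1(O)[O:1][C:8](=O)[O:5]1>>C[C:2](O)=[O:1].O=[C:8]=[O:5]`.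

The drawn structures leave several things open. Is there one stage or a halt on the way? Where on the path does the transition state lie? How long, and of what bond order, are the two breaking bonds at the top? How high is the top?

Two conventions come in here. For the bonds, by bond order is meant the Wiberg bond order in the IAO basis. For the energies, unless something else is named, an energy here is an electronic energy at B3LYP-D3(BJ)/def2-SVP in the gas phase, and a barrier is counted from the minimum at the reactant end of the path.

On the form of the path the calculation gives a plain statement: the path runs in one stage. As for the place of the saddle point, the transition state lies at 45% of the stretch of the path in which the bonds change, and judged by how far the bond changes have come, the transition state is central.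

What there is to look at in the molecule at that place is the pair of ring bonds that open, each with its length and its bond order. The calculation gives the following state of the ring: 45% into the stretch of the path in which the bonds change, the electronic energy at B3LYP-D3(BJ)/def2-SVP in the gas phase stands at 17.0 kcal/mol above the minimum at the reactant end of the path; C2-O5 is 1.96 Å long (bond order 0.30), C8-O1 is 1.61 Å long (0.57).

How far each breaking bond has come can also be stated bond by bond, as the place on the path at which its change reaches the midpoint. According to the calculation, C2-O5 is half changed at 36% of the stretch of the path in which the bonds change, and C8-O1 is half changed at 51% of that stretch.

The height of the top is the next matter, and it is available at two levels on the same geometry. Along the path itself the calculation gives a barrier of 17.0 kcal/mol in electronic energy above the minimum at the reactant end of the path at B3LYP-D3(BJ)/def2-SVP in the gas phase. A single-point evaluation gives a barrier of 20.0 kcal/mol in electronic energy above the minimum at the reactant end of the path at ωB97M-V/def2-TZVP//B3LYP-D3(BJ)/def2-SVP in the gas phase.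

What remains is the product end of the stretch. The things to look at there are the distances across the two opened places of the former ring, what is left of the bond orders, and where the energy stands against the starting minimum. In the calculation, 97% into the stretch of the path in which the bonds change, the electronic energy at B3LYP-D3(BJ)/def2-SVP in the gas phase stands at -8.8 kcal/mol above the minimum at the reactant end of the path; C2-O5 is 2.30 Å long (bond order 0.02), C8-O1 is 2.08 Å long (0.10).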